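`[O:4]=[CH2:2].C[CH2:5][N:3]([OH:6])[NH:8]O`

Two new bonds have to be made, C2-C5 and O4-H6, and two old ones have to be broken, C5-N3 and H6-O6. The reactants are `[CH2:2]=[O:4]` and `C[CH2:5][N:3]([OH:6])[NH:8]O`; the products are `C[CH2:5][CH2:2][OH:4]` and `[O:6]=[N:3][NH:8]O`. Reading the drawings from one side to the other, H6 passes from O6 to O4, and C5, with its methyl group, passes from N3 to C2. C2-O4 drops to a single bond, and N3-O6 rises to a double bond.

Where do all these changes meet? They meet at a saddle point, where six of the seven named atoms form a ring and a bond that changes only in its computed order, N3-N8, lies outside it. This saddle point and the minima on both sides were optimised at B3LYP-D3(BJ)/def2-SVP. Each other level named below is a single point on those geometries.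

How high is the barrier at the level of the geometries, and what does the whole step release or cost there? Energies are given in electronic energy at B3LYP-D3(BJ)/def2-SVP in the gas phase, unless something else is named, and a barrier is counted from the separated molecules. The calculation gives the step a barrier of 54.9 kcal/mol in electronic energy above the separated molecules at B3LYP-D3(BJ)/def2-SVP in the gas phase. For the reaction as a whole, it has a reaction energy in electronic energy between the separate, relaxed molecules of the two sides at B3LYP-D3(BJ)/def2-SVP in the gas phase that comes to -15.5 kcal/mol.

What does the dispersion term contribute to that barrier? At B3LYP-D3(BJ)/def2-SVP, in electronic energy, the D3(BJ) dispersion term lowers the barrier, counted from the separated molecules, by 5.9 kcal/mol.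

Which numbers belong to the level that carries no such term? For the saddle point, the calculation has a barrier of 60.8 kcal/mol in electronic energy above the separated molecules at B3LYP/def2-SVP//B3LYP-D3(BJ)/def2-SVP in the gas phase. For the reaction as a whole, there is a reaction energy in electronic energy between the separate, relaxed molecules of the two sides at B3LYP/def2-SVP//B3LYP-D3(BJ)/def2-SVP in the gas phase that comes to -15.9 kcal/mol.

What happens to the numbers when functional and basis set are both exchanged? The first such single point brings a barrier of 69.4 kcal/mol in electronic energy above the separated molecules at M06-2X/def2-TZVP//B3LYP-D3(BJ)/def2-SVP in the gas phase. Its counterpart for the whole step is a reaction energy in electronic energy between the separate, relaxed molecules of the two sides at M06-2X/def2-TZVP//B3LYP-D3(BJ)/def2-SVP in the gas phase that comes to -11.3 kcal/mol. Set against B3LYP-D3(BJ)/def2-SVP, M06-2X/def2-TZVP//B3LYP-D3(BJ)/def2-SVP raises the barrier, counted from the separated molecules, by 14.5 kcal/mol, both in electronic energy in the gas phase.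

One further level remains, with a functional of its own. The saddle point now stands at a barrier of 70.4 kcal/mol in electronic energy above the separated molecules at ωB97M-V/def2-TZVP//B3LYP-D3(BJ)/def2-SVP in the gas phase. The two sides of the step are separated by a reaction energy in electronic energy between the separate, relaxed molecules of the two sides at ωB97M-V/def2-TZVP//B3LYP-D3(BJ)/def2-SVP in the gas phase that comes to -12.1 kcal/mol. Set against B3LYP-D3(BJ)/def2-SVP, ωB97M-V/def2-TZVP//B3LYP-D3(BJ)/def2-SVP raises the barrier, counted from the separated molecules, by 15.5 kcal/mol, both in electronic energy in the gas phase.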